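Which bonds have to be made here, and which have to be lost? Take the step as drawn: `[CH:4]#[N+:9][CH2-:3].COC(=O)O[CH:7]=[CH2:5]>>COC(=O)O[C@@H:7]1[CH:4]=[N:9][CH2:3][CH2:5]1`. C4-C7 and C3-C5 are the two new bonds, C7-C5 drops to a single bond, and C4-N9 drops from a triple to a double bond. As drawn, from left to right, this step is a 1,3-dipolar cycloaddition of a nitrile ylide to an alkene. The product holds a five-membered ring of C7, C4, N9, C3 and C5, and the carbonate group stays on C7.

A sceptic next asks where the structures come from. The saddle point and the minima on both sides were optimised at B3LYP-D3(BJ)/def2-SVP in the gas phase; every other level named here is a single point on those structures. Two questions stay open. How high does the barrier stand, and how far does that number differ from level to level? As for the energies, unless something else is named, an energy here is an electronic energy at B3LYP-D3(BJ)/def2-SVP in the gas phase and a barrier is counted from the separated molecules.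

The shifts come first, and each has to be asked for its sign and its size. What happens on the same basis set? Set against B3LYP-D3(BJ)/def2-SVP, B3LYP/def2-SVP//B3LYP-D3(BJ)/def2-SVP raises the barrier, counted from the separated molecules, by 5.7 kcal/mol; both barriers are in electronic energy in the gas phase. What happens when the basis set changes and the functional keeps its name? Set against B3LYP-D3(BJ)/def2-SVP, B3LYP-D3(BJ)/6-31G(d)//B3LYP-D3(BJ)/def2-SVP lowers the barrier, counted from the separated molecules, by 1.5 kcal/mol; both barriers are in electronic energy in the gas phase. What of another functional on that same basis set? Set against B3LYP-D3(BJ)/def2-SVP, M06-2X/6-31G(d)//B3LYP-D3(BJ)/def2-SVP moves the barrier, counted from the separated molecules, by 0.3 kcal/mol: the two values count as about the same; both barriers are in electronic energy in the gas phase. And where functional and basis set both change? Set against B3LYP-D3(BJ)/def2-SVP, ωB97X-D/def2-TZVP//B3LYP-D3(BJ)/def2-SVP raises the barrier, counted from the separated molecules, by 4.0 kcal/mol; both barriers are in electronic energy in the gas phase.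

A shift leaves the height itself open, and so the barriers have to be named one by one, in the same order. Where does the step stand at the level of its structures? It has a barrier that comes to 4.6 kcal/mol above the separated molecules, in electronic energy at B3LYP-D3(BJ)/def2-SVP in the gas phase. Next in the row, the step has a barrier that comes to 10.3 kcal/mol above the separated molecules, in electronic energy at B3LYP/def2-SVP//B3LYP-D3(BJ)/def2-SVP in the gas phase. The saddle point then carries a barrier that comes to 3.1 kcal/mol above the separated molecules, in electronic energy at B3LYP-D3(BJ)/6-31G(d)//B3LYP-D3(BJ)/def2-SVP in the gas phase. After that comes a barrier that comes to 4.3 kcal/mol above the separated molecules, in electronic energy at M06-2X/6-31G(d)//B3LYP-D3(BJ)/def2-SVP in the gas phase. The row closes with a barrier that comes to 8.6 kcal/mol above the separated molecules, in electronic energy at ωB97X-D/def2-TZVP//B3LYP-D3(BJ)/def2-SVP in the gas phase.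

One question is left: how far apart do the two ends of the step lie? Again the level of the structures opens the row, with a reaction energy that comes to -69.4 kcal/mol between the separate, relaxed molecules of the two sides, in electronic energy at B3LYP-D3(BJ)/def2-SVP in the gas phase. Behind it stands a reaction energy that comes to -64.0 kcal/mol between the separate, relaxed molecules of the two sides, in electronic energy at B3LYP/def2-SVP//B3LYP-D3(BJ)/def2-SVP in the gas phase. The next entry is a reaction energy that comes to -73.9 kcal/mol between the separate, relaxed molecules of the two sides, in electronic energy at B3LYP-D3(BJ)/6-31G(d)//B3LYP-D3(BJ)/def2-SVP in the gas phase. Then comes a reaction energy that comes to -80.0 kcal/mol between the separate, relaxed molecules of the two sides, in electronic energy at M06-2X/6-31G(d)//B3LYP-D3(BJ)/def2-SVP in the gas phase. The last entry is a reaction energy that comes to -74.0 kcal/mol between the separate, relaxed molecules of the two sides, in electronic energy at ωB97X-D/def2-TZVP//B3LYP-D3(BJ)/def2-SVP in the gas phase.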